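Which bonds have to be made and broken in `[CH:4]#[N+:9][NH-:8].C[C:5](C1CC1)=[CH2:3]>>C[C@:5]1(C2CC2)[CH:4]=[N:9][NH:8][CH2:3]1`, and what does the barrier come to?

The step drawn here, read from left to right, is a 1,3-dipolar cycloaddition of a nitrile imine to an alkene.

Start with the bonds to be made: two bonds form, C4-C5 and N8-C3. As drawn, no bond breaks. C4-N9 is a triple bond in the nitrile imine and a double bond in the product, and C5-C3 drops to a single bond.

Now the two partners. The nitrile imine is a chain of three atoms, C4, N9 and N8. C4 is its carbon end and bears one hydrogen and no other group. N9 stands in the middle, carries the formal positive charge and has no substituent. N8 is the nitrogen end, with the formal negative charge and one hydrogen. N9 and N8 are joined by a single bond as drawn, on both sides of the arrow.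

The alkene has its double bond between C5 and C3. C3 is a methylene end with two hydrogens. C5 is the substituted end and bears a methyl group and a cyclopropyl group. The carbon end of the nitrile imine meets the substituted end of the alkene, and its nitrogen end meets the methylene end.

The product has a new ring of five atoms, C5, C4, N9, N8 and C3, and it carries no formal charges. C5 is now a quaternary stereocentre, with the methyl group, the cyclopropyl group, C4 and C3 on it. C4 and N8 each keep their hydrogen, and C3 keeps its two.

Barriers from the separated molecules, in electronic energy, in the gas phase, on geometries optimised at B3LYP-D3(BJ)/def2-SVP.

From M06-2X/def2-TZVP to ωB97M-V/def2-TZVP this step's barrier goes from 12.4 kcal/mol to 11.0 kcal/mol: by -1.4 kcal/mol.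

In its class, 173 steps computed alike, the same change comes to -1.2 kcal/mol in the median and to between -1.7 kcal/mol and -0.7 kcal/mol in eight of ten: this step lies inside that span.

The barrier at M06-2X/def2-TZVP with the class's median added came within 0.5 kcal/mol of the barrier at ωB97M-V/def2-TZVP in eight of ten or more of these steps: allow for as much on a next step of the class.

Held against this step: the sum, 11.2 kcal/mol, lies 0.2 kcal/mol from the barrier at ωB97M-V/def2-TZVP, 11.0 kcal/mol: inside the allowance.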